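Student: In this tetrazole, what comes apart, and what stands on each side of the step?

Tutor: Read the groups off the drawing, `C[n:7]1[n:9][n:5][c:1](-c2ccccc2-c2ccccc2F)[n:3]1>>C[N-:7][N+:3]#[C:1]c1ccccc1-c1ccccc1F.[N:9]#[N:5]`. As drawn, from left to right, this step is a loss of dinitrogen from a 2-substituted tetrazole to a nitrile imine. A methyl group sits on N7, one of the ring nitrogens that loses a bond. C1, the only carbon of the ring, carries a phenyl ring; the carbon next to that link bears a second phenyl ring, and a fluorine stands on this second ring, on the carbon next to the link between the two phenyl rings. The left side is that one molecule, its five-membered ring running N7, N9, N5, C1, N3 and back to N7, with no formal charge on any atom. The right side is two molecules. Two ring bonds break, C1-N5 and N7-N9, and with them the ring is gone. N9 and N5 make up dinitrogen, `[N:9]#[N:5]`. The other product is the open chain `C[N-:7][N+:3]#[C:1]c1ccccc1-c1ccccc1F`, the nitrile imine, in which N3 bears a positive formal charge and N7 a negative one. Atoms that stood apart on the left stay apart on the right: what the drawing shows as new are two triple bonds, N9-N5 in dinitrogen and C1-N3 in the nitrile imine. Geometries, harmonic frequencies and energies are all computed at B3LYP-D3(BJ)/def2-SVP in the gas phase; both reaction energies are differences between the separate, relaxed molecules of the two sides, product side less reactant side; throughout this class one molecule becomes two. In electronic energy the reaction energy is 25.9 kcal/mol, with zero-point energy 20.4 kcal/mol: this step's correction comes to -5.5 kcal/mol. Splitting one molecule into two turns some vibrations into free motion; each vibration holds zero-point energy even at absolute zero, and the product side carries less of that energy. Taking every class together, over 8,144 computed steps in which one molecule becomes two, none larger than 24 non-hydrogen atoms, the median correction is -3.8 kcal/mol, four in five from -5.0 kcal/mol to -2.4 kcal/mol; for a step whose class is not counted, that gives: electronic reaction energy less 3.8 kcal/mol, margin 1.4 kcal/mol. Among 274 counted steps of this class the median correction is -5.2 kcal/mol; -5.4 kcal/mol to -4.8 kcal/mol holds four in five; this step lies under that range. The finer rule puts the reaction energy with zero-point energy of a further step of the class at its electronic reaction energy less 5.2 kcal/mol, margin 0.4 kcal/mol, as far as that range reaches from the median; what the margin covers is the correction's spread, not the error of a reaction energy. Worked on this step, the rule by the count of molecules gives 22.1 kcal/mol; computed: 20.4 kcal/mol; 1.7 kcal/mol apart, outside the count's margin of 1.4 kcal/mol. With the class's median instead, 25.9 kcal/mol less 5.2 kcal/mol makes 20.7 kcal/mol, 0.3 kcal/mol away from the computed 20.4 kcal/mol, inside the class's margin of 0.4 kcal/mol; here the class's rule comes nearer; since the class's margin is the longer side of the class's range, a step beyond the end nearer the median can still lie inside that margin.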